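`CN(C)C(=O)[CH:7]=[CH2:4].C[C:6](=[O:1])[O:3][OH:5]`

Study notes, this step. On the alkene, C7 carries a hydrogen and the carbonyl carbon of a dimethylamide group, and C4, at the other end of the double bond, is a methylene end with two hydrogens. On the peracid, C6 carries a methyl group and a double bond to O1, and its single bond to O3 leads on to O5, the terminal oxygen of the peroxide chain, which holds H5. Drawn out, the step is `CN(C)C(=O)[CH:7]=[CH2:4].C[C:6](=[O:1])[O:3][OH:5]>>CN(C)C(=O)[C@H:7]1[CH2:4][O:5]1.C[C:6]([OH:1])=[O:3]`.

The step drawn here, read from left to right, is an epoxidation of an alkene by a peracid (the Prilezhaev reaction).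

Left side: an acrylamide with two methyl groups on nitrogen, and peracetic acid. Right side: an epoxide, a three-membered ring carrying the dimethylamide group, and acetic acid. O5 passes from O3 to the alkene carbons: O5-O3 breaks, and C4-O5 and C7-O5 are the new bonds. C4-C7 drops to a single bond. H5 passes from O5 to O1: O5-H5 breaks and H5-O1 forms. C6-O1 drops to a single bond and O3-C6 rises to a double bond, which makes O1 the hydroxyl oxygen of the acetic acid and O3 its carbonyl oxygen. C7 comes out as a stereocentre, drawn with one configuration.

A reaction energy is the difference between the separate, relaxed molecules of the two sides; all energies are electronic energies in the gas phase; one set of geometries, optimised at B3LYP-D3(BJ)/def2-SVP, serves both levels. This step's reaction energy reads -51.3 kcal/mol at M06-2X/def2-TZVP and -47.8 kcal/mol at ωB97M-V/def2-TZVP: the reaction energy shifts by +3.5 kcal/mol. For this class (503 counted steps), the median shift is +3.1 kcal/mol, with eight of ten between +2.5 kcal/mol and +3.8 kcal/mol; this step, one of those counted, lies inside that span. Given a further step of the class, its reaction energy at M06-2X/def2-TZVP plus 3.1 kcal/mol stands for the one at ωB97M-V/def2-TZVP, with a margin of 0.7 kcal/mol, as far as that span reaches from the median; that margin is on the change of level alone. On this step: -51.3 kcal/mol plus 3.1 kcal/mol gives -48.2 kcal/mol; the value computed at ωB97M-V/def2-TZVP is -47.8 kcal/mol, 0.4 kcal/mol away, inside the margin.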